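`Fc1cccc([CH:7]=[O+:2][BH3-:4])c1`

A meta-fluorophenyl ring and one hydrogen sit on the carbonyl carbon C7, and a boron centre sits on the oxygen O2, in the step drawn as `Fc1cccc([CH:7]=[O+:2][BH3-:4])c1>>Fc1cccc([CH2:7][O:2][BH2:4])c1`. The step drawn here, read from left to right, is a hydride shift from boron to carbon in the Lewis adduct of a borane and a carbonyl compound. The molecule on the left is the adduct of meta-fluorobenzaldehyde with borane. Its C7-O2 bond is drawn double, O2 bears a formal positive charge and B4 a formal negative charge. B4 has four bonds in this structure, three of them to hydrogen, and H4 is the one of those three that moves. B4 and C7 are drawn as the two ends of a chain through O2. The molecule on the right is an alkoxyborane, with a meta-fluorobenzyl group on O2 and no formal charge on any atom. Each side of the arrow is a single molecule. The new bond on the product side is H4-C7, and C7 is drawn there as a methylene carbon with two hydrogens. The bond that is gone is B4-H4, and B4 is drawn there with three bonds, two of them to hydrogen. C7-O2 drops to a single bond. The geometries, the harmonic frequencies and the energies all come from one level, B3LYP-D3(BJ)/def2-SVP in the gas phase; each reaction energy is the difference between the reactant and the product, each at its lowest located minimum: what the product side has, less what the reactant side has; throughout this class one molecule becomes another. For this step the calculation gives a reaction energy of -32.2 kcal/mol in electronic energy and of -30.0 kcal/mol with zero-point energy: its correction is +2.2 kcal/mol. Zero-point energy is what vibrations hold even at absolute zero; as many molecules leave as entered, and what changes is how stiff the vibrations are. Over 14,077 computed steps of every class in which one molecule becomes another (up to 26 non-hydrogen atoms), the correction has a median of 0.0 kcal/mol, and four in five lie between -0.9 kcal/mol and +1.8 kcal/mol; so a step of no known class is estimated by its electronic reaction energy unchanged, with 1.8 kcal/mol as the margin. Counting this class alone, 253 steps give a median correction of +2.6 kcal/mol, four in five between +2.1 kcal/mol and +2.8 kcal/mol; this step lies inside that range. For a further step of the class: add 2.6 kcal/mol to its electronic reaction energy to obtain the one with zero-point energy; margin 0.5 kcal/mol (how far that range reaches from its median); what the margin covers is the correction's spread, not the error of a reaction energy. On this step the coarser rule adds nothing: -32.2 kcal/mol against -30.0 kcal/mol computed, 2.2 kcal/mol apart, outside the coarser rule's margin of 1.8 kcal/mol. With the class known, -32.2 kcal/mol plus 2.6 kcal/mol comes to -29.6 kcal/mol, which leaves 0.4 kcal/mol to the computed -30.0 kcal/mol, inside the class's margin of 0.5 kcal/mol; here the class's rule comes nearer.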